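Groups on the reacting atoms, straight from the drawing: `C[N:1]=[N+:8]=[N-:5].CC(C)[C:9](C)=[CH2:6]>>CC(C)[C@:9]1(C)[N:5]=[N:8][N:1](C)[CH2:6]1`. On the azide side, N1 carries the methyl group, N8 is the central nitrogen with the formal plus charge, and N5 is the bare terminal nitrogen with the formal minus charge. On the alkene side, C6 is a methylene end with two hydrogens, and C9 carries a methyl group and an isopropyl group. The two ends of each partner are unlike: the nitrogen with the methyl group joins the methylene end, and the bare nitrogen joins the carbon with both groups. As drawn, from left to right, this step is a 1,3-dipolar cycloaddition of an azide to an alkene. Two bonds form, N1-C6 and N5-C9. C6-C9 drops to a single bond, and N1-N8 drops to a single bond. The product is a five-membered ring of three nitrogens and two carbons, with a methyl group on N1 and the methyl and isopropyl groups on C9.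

The saddle point and the minima on both sides were optimised at B3LYP-D3(BJ)/def2-SVP in gas phase; every other level here is a single point on those geometries. Open questions for these notes: how high is this saddle point at each level, what reaction energy goes with each level, and how far does each barrier lie from the value at the geometry's own level? Convention for everything below: unless the sentence names something else, read every energy as electronic energy at B3LYP-D3(BJ)/def2-SVP in the gas phase and every barrier as measured from the separated molecules.

Start at the geometry's own level, where the calculation gives a 15.7 kcal/mol barrier at B3LYP-D3(BJ)/def2-SVP in the gas phase, in electronic energy, above the separated molecules. Keep the basis set and the first single point has a 22.7 kcal/mol barrier at B3LYP/def2-SVP//B3LYP-D3(BJ)/def2-SVP in the gas phase, in electronic energy, above the separated molecules. Change the basis set alone and the computed value is a 20.0 kcal/mol barrier at B3LYP-D3(BJ)/def2-TZVP//B3LYP-D3(BJ)/def2-SVP in the gas phase, in electronic energy, above the separated molecules. A second functional on the original basis set brings a 15.7 kcal/mol barrier at PBE0-D3(BJ)/def2-SVP//B3LYP-D3(BJ)/def2-SVP in the gas phase, in electronic energy, above the separated molecules. Two levels remain, each changing functional and basis set alike. One of them has an 18.9 kcal/mol barrier at M06-2X/6-31G(d)//B3LYP-D3(BJ)/def2-SVP in the gas phase, in electronic energy, above the separated molecules. The other has a 22.0 kcal/mol barrier at ωB97M-V/def2-TZVP//B3LYP-D3(BJ)/def2-SVP in the gas phase, in electronic energy, above the separated molecules.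

Now the far end of the path, the product against the separate starting molecules. The geometry's own level has a -30.0 kcal/mol reaction energy at B3LYP-D3(BJ)/def2-SVP in the gas phase, in electronic energy, between the separate, relaxed molecules of the two sides. The single points open with a -22.9 kcal/mol reaction energy at B3LYP/def2-SVP//B3LYP-D3(BJ)/def2-SVP in the gas phase, in electronic energy, between the separate, relaxed molecules of the two sides. The basis-set change brings a -22.9 kcal/mol reaction energy at B3LYP-D3(BJ)/def2-TZVP//B3LYP-D3(BJ)/def2-SVP in the gas phase, in electronic energy, between the separate, relaxed molecules of the two sides. The second functional brings a -37.8 kcal/mol reaction energy at PBE0-D3(BJ)/def2-SVP//B3LYP-D3(BJ)/def2-SVP in the gas phase, in electronic energy, between the separate, relaxed molecules of the two sides. The remaining pair has a -37.6 kcal/mol reaction energy at M06-2X/6-31G(d)//B3LYP-D3(BJ)/def2-SVP in the gas phase, in electronic energy, between the separate, relaxed molecules of the two sides. Its partner in this series has a -33.0 kcal/mol reaction energy at ωB97M-V/def2-TZVP//B3LYP-D3(BJ)/def2-SVP in the gas phase, in electronic energy, between the separate, relaxed molecules of the two sides.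

Last question: how far is each barrier from the value at the geometry's own level? Same order as before. Set against B3LYP-D3(BJ)/def2-SVP, B3LYP/def2-SVP//B3LYP-D3(BJ)/def2-SVP raises the barrier, counted from the separated molecules, by 7.0 kcal/mol; both barriers are in electronic energy in the gas phase. For the basis-set change, set against B3LYP-D3(BJ)/def2-SVP, B3LYP-D3(BJ)/def2-TZVP//B3LYP-D3(BJ)/def2-SVP raises the barrier, counted from the separated molecules, by 4.3 kcal/mol; both barriers are in electronic energy in the gas phase. For the second functional, set against B3LYP-D3(BJ)/def2-SVP, PBE0-D3(BJ)/def2-SVP//B3LYP-D3(BJ)/def2-SVP moves the barrier, counted from the separated molecules, by 0.0 kcal/mol: the two values count as about the same; both barriers are in electronic energy in the gas phase. That leaves the pair that differs in both respects. Set against B3LYP-D3(BJ)/def2-SVP, M06-2X/6-31G(d)//B3LYP-D3(BJ)/def2-SVP raises the barrier, counted from the separated molecules, by 3.2 kcal/mol; both barriers are in electronic energy in the gas phase. Set against B3LYP-D3(BJ)/def2-SVP, ωB97M-V/def2-TZVP//B3LYP-D3(BJ)/def2-SVP raises the barrier, counted from the separated molecules, by 6.3 kcal/mol; both barriers are in electronic energy in the gas phase.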